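`CN(C)C(=O)[C:3]1=[CH:2][CH2:9][CH2:4]1>>CN(C)C(=O)[C:3]([CH:2]=[CH2:9])=[CH2:4]`

`O=C(C(F)(F)F)[C:3]1=[CH:2][CH2:9][CH2:4]1>>O=C(C(F)(F)F)[C:3]([CH:2]=[CH2:9])=[CH2:4]`

Read from left to right, both reactions drawn here are of one class: each is an electrocyclic ring opening of a cyclobutene.

One group separates the two structures: the dimethylcarbamoyl member has a dimethylcarbamoyl group on C3, and the trifluoroacetyl member has a trifluoroacetyl group on that same carbon. In the dimethylcarbamoyl member, the carbonyl carbon attached to C3 also bears a nitrogen with two methyl groups. In the trifluoroacetyl member, that carbonyl carbon bears a carbon with three fluorines.

The rest of the drawing is shared. Each reactant has a four-membered carbon ring, running C3, C2, C9, C4 and back to C3. C3 is double-bonded to C2, which carries one hydrogen, while C9 and C4 are methylene carbons.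

In both reactions C9-C4 breaks, and that opens the ring. No bond forms between atoms that started apart. C9-C2 rises to a double bond, C3-C4 rises to a double bond, and C2-C3 drops to a single bond.

The changed group sits on C3, next to C4, one end of the breaking bond. Each product is an open-chain diene with C4 and C9 as its methylene ends and the group still attached to C3.

The numbers compared are barriers at B3LYP-D3(BJ)/def2-SVP in the gas phase; a gap is called only where it is larger than 1.0 kcal/mol; both kinds of energy are asked on one set of geometries, optimised at B3LYP-D3(BJ)/def2-SVP, with the harmonic frequencies from there; the zero of both barriers is the reactant at its lowest located minimum; a zero-point-corrected energy holds the electronic energy and the zero-point energy of the harmonic vibrations.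

For the dimethylcarbamoyl member the barrier in electronic energy is 35.8 kcal/mol, for the trifluoroacetyl member it is 34.1 kcal/mol; the trifluoroacetyl member's is the lower by 1.7 kcal/mol.

The dimethylcarbamoyl member comes to a barrier of 34.0 kcal/mol in the zero-point-corrected energy, the trifluoroacetyl member to one of 32.4 kcal/mol: the trifluoroacetyl member has the lower one, by 1.6 kcal/mol.

Between electronic energy and the zero-point-corrected energy the two barriers move by -1.8 kcal/mol (the dimethylcarbamoyl member) and -1.7 kcal/mol (the trifluoroacetyl member); the gap between the two, counted as the trifluoroacetyl member's barrier less the dimethylcarbamoyl member's, changes from -1.7 kcal/mol to -1.6 kcal/mol, by 0.1 kcal/mol.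

Across 177 counted pairs of 120 reactions in this class, the same change of the kind of energy moves a barrier by 1.8 kcal/mol in the median and a pair's gap by 0.1 kcal/mol, sizes without sign; eight of ten gaps move by 0.3 kcal/mol or less; of the 110 pairs whose gap is called in electronic energy, the order is kept in the zero-point-corrected energy by 109, turned round by none and too close to call for 1; this pair is one of those counted.

With a further pair of the class in view, the gap in the zero-point-corrected energy is usually found within 0.3 kcal/mol of the gap in electronic energy; a barrier by itself moves by 1.8 kcal/mol in the median, at least twice as far as a gap (0.1 kcal/mol); none of these numbers says how accurate the harmonic treatment is.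

Here the gap moves by 0.1 kcal/mol and so lies within the 0.3 kcal/mol that eight of ten keep; and the order stands: the lower barrier is the trifluoroacetyl member's in electronic energy and in the zero-point-corrected energy.

How often such an estimate holds was counted on some computed cases of the class; for further cases it may hold less often.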